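Student: When these two molecules join to make the ring, where along the way does the top of the hill come, and what do the two new bonds look like there?

Tutor: Let us begin at the reactant end, where the two molecules still lie side by side as a complex and every bond is as drawn. One partner is `[CH:9]#[N+:4][CH2-:5]`, a chain of three atoms: the carbon C9 is triply bonded to the positively charged nitrogen N4, and N4 carries the methylene carbon C5, which bears the formal negative charge. The other partner is `CO/[CH:7]=[CH:3]/C#N`, an alkene in which C7 holds the methoxy group and C3 holds the cyano group. The product is `CO[C@H:7]1[CH:9]=[N:4][CH2:5][C@@H:3]1C#N`, a ring of five atoms.

Compare the drawings and the list of changes writes itself. C9-C7 forms and C5-C3 forms, and these two new bonds close the ring. C7-C3 drops to a single bond, and C9-N4 drops to a double bond. That leaves the things the drawings cannot tell us. How high is the hill? Where on the path does its top lie? Do the bond changes come in one sweep or in separate phases?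

Two conventions are needed for what comes next. For the bonds, bond orders are Wiberg bond orders in the IAO basis and charges are IAO charges. For the heights, energies are given in electronic energy at B3LYP-D3(BJ)/def2-SVP in the gas phase, unless something else is named, and a barrier is counted from the complex of the two partners.

Now we walk. Look at the two gaps between the partners, C9 to C7 and C5 to C3, at the start of the stretch: 4% into the stretch of the path in which the bonds change, the electronic energy at B3LYP-D3(BJ)/def2-SVP in the gas phase stands at 4.9 kcal/mol above the complex of the two partners; C9-C7 is 2.67 Å long (bond order 0.08), C5-C3 is 2.79 Å long (0.05).

The next thing to look for is the top of the hill, so keep your eye on the energy as well as on the same two gaps. In the calculation, the transition state lies at 36% of the stretch of the path in which the bonds change. At that place, 36% into the stretch of the path in which the bonds change, the electronic energy at B3LYP-D3(BJ)/def2-SVP in the gas phase stands at 10.7 kcal/mol above the complex of the two partners; C9-C7 is 2.30 Å long (bond order 0.31), C5-C3 is 2.46 Å long (0.24). As for what kind of saddle point this is, judged by how far the bond changes have come, the transition state is early.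

Your question about the hill itself can be answered now. The climb comes out as a barrier of 10.7 kcal/mol in electronic energy above the complex of the two partners at B3LYP-D3(BJ)/def2-SVP in the gas phase. With the energy taken again on the same geometries, the computed value is a barrier of 11.2 kcal/mol in electronic energy above the complex of the two partners at ωB97M-V/def2-TZVP//B3LYP-D3(BJ)/def2-SVP in the gas phase.

Then the matter of phases. According to the computed bond orders, along the path the bonds change in one stage. Each new bond has its own midpoint on the path: C9-C7 reaches half of its change at 49% of the stretch of the path in which the bonds change, and C5-C3 reaches half of its change at 54% of that stretch.

What remains is the product end. Look once again at the two gaps, which are now edges of the ring, and at where the energy stands against the complex we started from: 99% into the stretch of the path in which the bonds change, the electronic energy at B3LYP-D3(BJ)/def2-SVP in the gas phase stands at 43.0 kcal/mol below the complex of the two partners; C9-C7 is 1.60 Å long (bond order 0.93), C5-C3 is 1.74 Å long (0.89).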